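`C/[CH:4]=[N+:1](/C)[O-:5].O=C1OC[CH:3]=[CH:6]1>>C[C@H:4]1[N:1](C)[O:5][C@H:3]2COC(=O)[C@@H:6]12`

`C/[N+:1]([O-:5])=[CH:4]/C1CC1.O=C1OC[CH:3]=[CH:6]1>>C[N:1]1[O:5][C@@H:3]2COC(=O)[C@@H:6]2[C@@H:4]1C1CC1`

The two reactions drawn here belong to one class: read from left to right, each is a 1,3-dipolar cycloaddition of a nitrone to an alkene.

The alkene partner is the same in the methyl member and the cyclopropyl member: a five-membered unsaturated lactone. Its double bond joins C6, which stands next to the carbonyl carbon, to C3, which stands next to the ring methylene attached to the ring oxygen. The other partner in each reaction is a nitrone: C4 is double-bonded to N1, N1 carries a positive charge and a methyl group, and O5 on N1 carries the negative charge. Two bonds form, C4-C6 and O5-C3. No bond breaks outright: C4-N1 drops to a single bond, and C6-C3 drops to a single bond. The one group that changes sits directly on C4, a carbon that takes part in a new bond: a methyl group in the methyl member, a cyclopropyl group in the cyclopropyl member. C4 also carries one hydrogen. Each product is a neutral bicycle: a new five-membered ring, with nitrogen and oxygen bonded to each other, fused to the lactone. The new ring runs N1, O5, C3, C6, C4 and shares the C6-C3 edge with the lactone. The varied group stays on C4, beside N1.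

At 1.0 kcal/mol or less a gap counts as too close to call; the numbers compared are electronic energies at B3LYP-D3(BJ)/def2-SVP; a barrier means, for both members, the height above the separated molecules; both media use one set of geometries, optimised in the gas phase.

In the gas phase, the methyl member has a barrier of 3.8 kcal/mol and the cyclopropyl member one of 2.6 kcal/mol, a gap of 1.2 kcal/mol with the cyclopropyl member as the lower.

The methyl member comes to a barrier of 5.8 kcal/mol in a conductor-like polarizable continuum model of toluene, the cyclopropyl member to one of 4.8 kcal/mol; the gap, 1.0 kcal/mol, is too close to call.

The change from the gas phase to the conductor-like model of toluene moves the methyl member's barrier by +2.0 kcal/mol and the cyclopropyl member's by +2.2 kcal/mol; the gap between the two, counted as the cyclopropyl member's barrier less the methyl member's, changes from -1.2 kcal/mol to -1.0 kcal/mol, by 0.2 kcal/mol.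

Over 348 counted pairs, made of 443 reactions of this class, a single barrier moves by a median of 1.7 kcal/mol, the gap of a pair by a median of 0.3 kcal/mol, signs left aside; eight of ten gaps stay within 0.5 kcal/mol; of the 252 pairs with a called gap in the gas phase the order is the same in the conductor-like model of toluene for 236, the other way round for none and too close to call for 16; this pair is one of those counted.

With a further pair of the class in view, the estimate of the gap in the conductor-like model of toluene is the gap in the gas phase, to within 0.5 kcal/mol in eight cases of ten; a single barrier is another matter: its median move, 1.7 kcal/mol, is at least twice the gap's, 0.3 kcal/mol; none of these numbers says how accurate the continuum model is.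

With 0.2 kcal/mol, the move of this pair's gap lies within the allowance of 0.5 kcal/mol; and the order that is called in the gas phase cannot be called in the conductor-like model of toluene.

How often such an estimate holds was counted on some computed cases of the class; for further cases it may hold less often.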